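The bonds to be made and broken are read from `COC(=O)C[C@:11]12[N:1]=[N:9][C@H:7]([N:4]=[N:10]1)[CH:8]=[C:6]2C>>COC(=O)C[c:11]1[n:1][n:9][cH:7][cH:8][c:6]1C.[N:4]#[N:10]`: C11-N10 and N4-C7 break, and no new pair of atoms is joined. As drawn, from left to right, this step is a retro-Diels-Alder loss of dinitrogen from the bicyclic adduct of an azine and an alkyne. The reactant is a bicycle with C11 and C7 as its bridgeheads, linked by three bridges of two atoms each: N9-N1, N10-N4 and C6-C8, every one drawn with a double bond. C11 is a carbon with no hydrogen: it bears N1, N10, C6 and a methylene group that carries the methyl ester. C7 bears N9, N4, C8 and one hydrogen. On the alkene bridge, C6 carries a methyl group and C8 one hydrogen. The bridge N10-N4 is the part that leaves: cut from C11 and C7, it departs as dinitrogen, drawn with a triple bond between N10 and N4. New in the other product, `COC(=O)C[c:11]1[n:1][n:9][cH:7][cH:8][c:6]1C`, is an aromatic six-membered ring of C11, N1, N9, C7, C8 and C6, with N1 and N9 adjacent. C11 now bears N1, C6 and the methylene group, and C7 bears N9, C8 and its hydrogen. Both barriers count from the reactant at its lowest located minimum, at B3LYP-D3(BJ)/def2-SVP, with geometries and harmonic frequencies of that level, as an ideal gas at 298.15 K and 1 atm; in this class one molecule passes through the saddle point. The Gibbs free energy of activation is the electronic barrier plus the changes in zero-point energy and thermal enthalpy, plus the entropy term, which is minus the temperature times the change in entropy. -0.6 kcal/mol: that is the correction of this step, whose barrier is 1.0 kcal/mol in electronic energy and 0.4 kcal/mol in free energy. Among 53 steps of this class the correction runs from -1.0 kcal/mol to -0.7 kcal/mol in four cases of five, with -0.8 kcal/mol as its median; the step told here lies over that range. An estimate for a further step of the class: its electronic barrier with 0.8 kcal/mol taken off, give or take 0.2 kcal/mol; at least four counted steps in five bear that out. The rule's answer for this step is 0.2 kcal/mol, the calculated barrier 0.4 kcal/mol; they part by 0.2 kcal/mol: inside the margin; the margin is the greater distance from the median to an end of the range, so a step past the end nearer the median may still fall inside it.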